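Start with what you can read off the drawing: `C[C:1]1=[CH:5]C[CH:2]=[CH:6]1.CCOC(=O)[C:4]#[CH:7]>>CCOC(=O)[C:4]1=[CH:7][C@@H:2]2C[C@H:5]1[C:1](C)=[CH:6]2`. A methyl group sits on C1, in the five-membered ring of `C[C:1]1=[CH:5]C[CH:2]=[CH:6]1`, and C1 is bonded to the reacting atom C5. The other reacting atom of that ring, C2, carries a hydrogen, and a ring methylene links C5 and C2. The ethyl ester group sits on C4, one end of the alkyne `[CH:7]#[C:4]C(=O)OCC`, and C7 at the other end carries a hydrogen.

As drawn, from left to right, this step is a Diels-Alder reaction with an alkyne as the dienophile. Turning an acyl group about its bond to the alkyne carbon can give more than one saddle point, and only one of them is given here, so its barrier is not shown to be the lowest; in a check of twelve reactions of ester and ketone alkynes (b3lyp-d3bj with def2-svp, three starts each, one group turned) two or three were found, the next about as high as the lowest on ten.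

Which bonds change? C5-C4 and C2-C7 are the new bonds. C5-C1 and C6-C2 each drop to a single bond, and C1-C6 rises to a double bond. The triple bond C4-C7 of the alkyne is drawn double in the product. At the transition state the reacting atoms form a ring of six atoms.

What would you expect from the structures alone? The forecaster reasoned that the ring would hold the ends of the diene ready for the alkyne. The methyl group should raise the diene's highest occupied orbital slightly. The ester group should lower the alkyne's lowest unoccupied orbital. The forecaster judged that pairing to be electronically complementary. The alkyne was expected to react somewhat more slowly than the corresponding alkene. The forecaster concluded that the activated pairing would bring the barrier down a bit. The reaction itself was expected to release energy, with two pi bonds traded for two new single bonds. The forecaster thought that the bicyclic ring would take some of that back.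

Now for the calculation. The setting, unless another is named: electronic energy, ωB97M-V/def2-TZVP//B3LYP-D3(BJ)/def2-SVP, the gas phase, with a barrier measured from the separated molecules. How high is the climb, then? The calculation gives a 15.4 kcal/mol barrier in electronic energy above the separated molecules at ωB97M-V/def2-TZVP//B3LYP-D3(BJ)/def2-SVP in the gas phase. On the height of that climb, the blind forecast of 15.0 kcal/mol for the barrier in electronic energy above the separated molecules at ωB97M-V/def2-TZVP//B3LYP-D3(BJ)/def2-SVP in the gas phase turned out 0.4 kcal/mol too low, which counts as a hit.

Is that the number you should quote? It depends on the kind of energy you ask for. Take the next kind along and you reach a 16.7 kcal/mol barrier in electronic energy with zero-point energy above the separated molecules at ωB97M-V/def2-TZVP//B3LYP-D3(BJ)/def2-SVP in the gas phase.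

The enthalpy of activation is the difference in enthalpy between the saddle point and the separated molecules, which takes in the zero-point energy and the thermal energy of motion.

For that quantity you get a 16.3 kcal/mol barrier in enthalpy above the separated molecules at ωB97M-V/def2-TZVP//B3LYP-D3(BJ)/def2-SVP in the gas phase. The barrier, counted from the separated molecules, moves by 0.9 kcal/mol when enthalpy takes the place of electronic energy at B3LYP-D3(BJ)/def2-SVP in the gas phase: the two values count as about the same. Free energy is the next stop, and there you read a 29.2 kcal/mol barrier in free energy (harmonic, 1 atm) above the separated molecules at ωB97M-V/def2-TZVP//B3LYP-D3(BJ)/def2-SVP in the gas phase. The barrier, counted from the separated molecules, rises by 13.8 kcal/mol when free energy (harmonic, 1 atm) takes the place of electronic energy at B3LYP-D3(BJ)/def2-SVP in the gas phase. The treatment of the low modes brings a 30.1 kcal/mol barrier in free energy (low modes after Grimme, 1 atm) above the separated molecules at ωB97M-V/def2-TZVP//B3LYP-D3(BJ)/def2-SVP in the gas phase. The change of standard state brings a 27.3 kcal/mol barrier in free energy (harmonic, 1 M) above the separated molecules at ωB97M-V/def2-TZVP//B3LYP-D3(BJ)/def2-SVP in the gas phase and a 28.2 kcal/mol barrier in free energy (low modes after Grimme, 1 M) above the separated molecules at ωB97M-V/def2-TZVP//B3LYP-D3(BJ)/def2-SVP in the gas phase.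

How far does the number depend on the method? Keeping the structures of the saddle point and of the minima on both sides as B3LYP-D3(BJ)/def2-SVP gave them, the barrier in electronic energy above the separated molecules in the gas phase is 9.1 kcal/mol at B3LYP-D3(BJ)/def2-SVP, 6.7 kcal/mol at PBE0-D3(BJ)/def2-SVP, 15.8 kcal/mol at ωB97X-D/6-311+G(d,p), 13.6 kcal/mol at ωB97X-D/def2-SVP and 15.4 kcal/mol at ωB97M-V/def2-TZVP. Take the shifts one by one. In electronic energy in the gas phase, the change from B3LYP-D3(BJ)/def2-SVP to PBE0-D3(BJ)/def2-SVP//B3LYP-D3(BJ)/def2-SVP lowers the barrier, counted from the separated molecules, by 2.4 kcal/mol. Then in electronic energy in the gas phase, the change from B3LYP-D3(BJ)/def2-SVP to ωB97X-D/def2-SVP//B3LYP-D3(BJ)/def2-SVP raises the barrier, counted from the separated molecules, by 4.5 kcal/mol. Also, in electronic energy in the gas phase, the change from B3LYP-D3(BJ)/def2-SVP to ωB97X-D/6-311+G(d,p)//B3LYP-D3(BJ)/def2-SVP raises the barrier, counted from the separated molecules, by 6.7 kcal/mol.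

Where does the step lead? The path ends with a reaction energy of -38.4 kcal/mol in electronic energy between the minima at the two ends of the path at ωB97M-V/def2-TZVP//B3LYP-D3(BJ)/def2-SVP in the gas phase. It also carries a reaction energy of -37.2 kcal/mol in electronic energy between the minima at the two ends of the path at B3LYP-D3(BJ)/def2-SVP in the gas phase. The step shows a reaction energy of -43.7 kcal/mol in electronic energy between the separate, relaxed molecules of the two sides at ωB97M-V/def2-TZVP//B3LYP-D3(BJ)/def2-SVP in the gas phase. The blind forecast of -38.0 kcal/mol for the reaction energy in electronic energy between the separate, relaxed molecules of the two sides at ωB97M-V/def2-TZVP//B3LYP-D3(BJ)/def2-SVP in the gas phase turned out 5.7 kcal/mol too high.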